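`C/[N:5]=[CH:3]/C.N/[CH:8]=[CH:9]\N`

Which bonds have to be made and broken among C3, N5, C8 and C9 in `C/[N:5]=[CH:3]/C.N/[CH:8]=[CH:9]\N>>C[N:5]1[C@H:9](N)[C@H:8](N)[C@@H:3]1C`? The bonds that change in this step: a carbon-carbon bond forms, a carbon-nitrogen bond forms, a carbon-carbon double bond becomes a single bond and a carbon-nitrogen double bond becomes a single bond; the members of its class, steps that start from two molecules, drawn from a public data set and recomputed here, share this pattern. The class takes in which changing bonds share an atom and leaves out all else in a structure; in size the members go up to 10 non-hydrogen atoms.

What are the two molecules? The first is an imine. C3 carries a methyl group and a hydrogen and is double-bonded to N5, which carries a methyl group; as drawn, the two methyl groups stand on opposite sides of C3-N5. The second is an ethene with two amino groups. C8 and C9 each carry one amino group and one hydrogen, and as drawn both amino groups stand on one side of C9-C8.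

Which atom of the imine meets which atom of the ethene? C3 meets C8, and N5 meets C9. C3-C8 forms, N5-C9 forms, and both C9-C8 and C3-N5 drop to a single bond.

What shape do the reacting atoms take at the saddle point? C3, C8, C9 and N5 form a ring of four atoms there.

What is new in the product? It is an azetidine, a four-membered ring with one nitrogen. N5 is now a ring nitrogen with three single bonds, one of them to its methyl group, and C3 bears a methyl group and a hydrogen beside its two ring bonds.

Geometries from B3LYP-D3(BJ)/def2-SVP; on them electronic energies in the gas phase, barriers from the separated molecules. This step's barrier reads 54.7 kcal/mol at B3LYP/def2-SVP and 47.2 kcal/mol at B3LYP-D3(BJ)/def2-SVP, a move by -7.5 kcal/mol. The 85 steps of its class computed alike show -7.2 kcal/mol in the median for that change, eight of ten between -8.4 kcal/mol and -5.9 kcal/mol: this step lies inside that span. For a next step computed alike expect the barrier at B3LYP-D3(BJ)/def2-SVP within 1.3 kcal/mol of its barrier at B3LYP/def2-SVP plus the class's median: the sum lay that near in eight of ten or more of the steps counted. This step itself: 54.7 kcal/mol at B3LYP/def2-SVP against 47.2 kcal/mol at B3LYP-D3(BJ)/def2-SVP, 7.5 kcal/mol apart; with the median added 47.5 kcal/mol, 0.3 kcal/mol apart: within the allowance. This step is itself among the 85 steps counted.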